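Let us stand at the reactant end of the path, where every bond is still as drawn, and look at what you have. One partner is `C/[CH:5]=[C:2](/C)[NH2:4]`: a carbon-carbon double bond C2-C5, with an amino group on C2 whose nitrogen N4 carries the hydrogen H4. The other partner is `C/[N:7]=[N:9]/N`: a nitrogen-nitrogen double bond N9-N7, with a methyl group on N7 and an amino group on N9. The product is `[H]/[N:4]=[C:2](\C)[CH:5](C)[N:7](C)[NH:9]N`.

What has to happen to get there? Compare the drawings. The bond N7-C5 forms, joining the two molecules. The bond N9-H4 forms, and N4-H4 breaks, so the hydrogen passes from one nitrogen to the other. Alongside this, C2-N4 rises to a double bond, C2-C5 drops to a single bond, and N9-N7 drops to a single bond. Count the reacting atoms round: C5, C2, N4, H4, N9, N7. At the transition state they form a ring of six atoms.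

That leaves you with questions that the drawings cannot settle. Does the carbon-nitrogen bond close while the hydrogen moves, or does one event come ahead of the other? Where on the path does the transition state lie? How high is the climb?

Two conventions, and then we walk. For everything said on bonds, the charges are IAO charges and the bond orders are of Wiberg's kind, in the IAO basis. For the energies, barriers are counted from the complex of the two partners; unless something else is named they are given in electronic energy, in the gas phase, at B3LYP-D3(BJ)/def2-SVP.

Now take a point near the reactant end and look at three things: the distance between N7 and C5, the position of H4 between its two nitrogens, and the energy. In the calculation, at 26% of the stretch of the path in which the bonds change the electronic energy at B3LYP-D3(BJ)/def2-SVP in the gas phase is 23.7 kcal/mol above the complex of the two partners, with N9-H4 at 1.83 Å (bond order 0.09), N7-C5 at 2.13 Å (0.21), N4-H4 at 1.03 Å (0.82).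

Where does the path reach its top? The computed profile shows that the transition state lies at 62% of the stretch of the path in which the bonds change. How high is that top? The path's own level gives a barrier in electronic energy above the complex of the two partners at B3LYP-D3(BJ)/def2-SVP in the gas phase that comes to 35.3 kcal/mol. A single-point energy on the same geometries yields a barrier in electronic energy above the complex of the two partners at ωB97M-V/def2-TZVP//B3LYP-D3(BJ)/def2-SVP in the gas phase that comes to 43.0 kcal/mol.

Next, step past the top and look at the same three bonds again. Ask yourself which nitrogen now holds H4, and how close N7 has come to C5. On the product side, at 76% of the stretch of the path in which the bonds change the electronic energy at B3LYP-D3(BJ)/def2-SVP in the gas phase is 24.5 kcal/mol above the complex of the two partners, with N9-H4 at 1.06 Å (bond order 0.73), N7-C5 at 1.63 Å (0.84), N4-H4 at 1.55 Å (0.18).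

Set the two points side by side for yourself and read off what each bond has done between them.

Now the question of order. What about the new carbon-nitrogen bond and the arriving hydrogen? The answer is that along the path N9-H4 lags behind N7-C5. And the two bonds to the hydrogen, the one that opens and the one that closes? Here along the path N9-H4 and N4-H4 change together.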